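`CC(C)(C)O[C@:3]1(C)[CH:6]=[CH:5][CH2:8]1>>CC(C)(C)O/[C:3](C)=[CH:6]/[CH:5]=[CH2:8]`

`CC(C)C[C@@:3]1(C)[CH:6]=[CH:5][CH2:8]1>>CC(C)C/[C:3](C)=[CH:6]/[CH:5]=[CH2:8]`

The two reactions drawn here belong to one class: read from left to right, each is an electrocyclic ring opening of a cyclobutene.

One change between the structures: the tert-butoxy member has a tert-butoxy group on C3, attached through its oxygen, and the isobutyl member has an isobutyl group there, attached through its methylene carbon. Each reactant is a cyclobutene, a four-membered carbon ring with one double bond in it. Going round that ring: C3, C6, C5, C8. C3 is the quaternary ring carbon and also bears a methyl group; C6 and C5 are the two alkene carbons, each with one hydrogen; C8 is the ring methylene, bonded to both C5 and C3. The bond changes are the same in both members. C3-C8 breaks, and that opens the ring. No new bond forms between separate atoms. C3-C6 rises to a double bond, C6-C5 drops to a single bond, and C5-C8 rises to a double bond. The changed group sits directly on C3, an atom that loses its bond to C8 and gains double-bond character toward C6. Each product is an open-chain conjugated diene, with double bonds at C3-C6 and C5-C8 joined through the single bond C6-C5, C8 as a terminal methylene, and C3 still bearing the methyl and the changed group.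

One set of geometries, from the gas phase, serves both media; at 1.0 kcal/mol or less a gap counts as too close to call; electronic energy and the level B3LYP-D3(BJ)/def2-SVP hold for every barrier here; the two barriers have one kind of zero: the reactant at its lowest located minimum.

In the gas phase the barrier is 24.6 kcal/mol for the tert-butoxy member and 35.9 kcal/mol for the isobutyl member: the tert-butoxy member has the lower one, by 11.3 kcal/mol.

For the tert-butoxy member the barrier in a conductor-like polarizable continuum model of toluene is 24.6 kcal/mol, for the isobutyl member it is 35.8 kcal/mol; between the two lies a gap of 11.2 kcal/mol, the tert-butoxy member being the lower.

With the change of medium the tert-butoxy member's barrier moves by 0.0 kcal/mol and the isobutyl member's by -0.1 kcal/mol; the isobutyl member's barrier less the tert-butoxy member's makes a gap of +11.3 kcal/mol before the change and of +11.2 kcal/mol after, a move of 0.1 kcal/mol.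

Across 177 counted pairs of 120 reactions in this class, barriers move by 0.1 kcal/mol in the median, gaps by 0.1 kcal/mol, each taken without its sign; in eight of ten pairs the gap moves by 0.2 kcal/mol at most; of the 110 pairs whose gap is called in the gas phase, the order is kept in the conductor-like model of toluene by 108, turned round by none and too close to call for 2; the count holds this pair too.

Where a further pair of the class comes in, the gap in the conductor-like model of toluene is estimated as the gap in the gas phase, plus or minus 0.2 kcal/mol in eight cases of ten; against a gap's 0.1 kcal/mol, a barrier's own median move is 0.1 kcal/mol: no more; none of these numbers says how accurate the continuum model is.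

This pair's gap moves by 0.1 kcal/mol, within the 0.2 kcal/mol that eight of ten keep; the order of the two holds, with the tert-butoxy member the lower in the gas phase as in the conductor-like model of toluene.

How often such an estimate holds was counted on some computed cases of the class; for further cases it may hold less often.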